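The bonds that have to be made and broken carry their atom labels in the step as drawn: `N#CC[C:2]#[N+:6][S-:3].C/[N:9]=[CH:8]/CC(F)F>>C[N:9]1[S:3][N:6]=[C:2](CC#N)[C@H:8]1CC(F)F`. The step drawn here, read from left to right, is a 1,3-dipolar cycloaddition of a nitrile sulfide to an imine. This way round is one of two ways in which these two partners could add; calculation alone does not settle which way such partners take in an experiment. Two bonds form, C2-C8 and S3-N9, and no pair of labelled atoms comes apart. Two molecules stand on the left. One is the nitrile sulfide, an open chain that ends in C2, N6 and S3, with a formal positive charge on N6 and a formal negative charge on S3. Its C2 is triply bonded to N6 and carries a cyanomethyl group. The other is the imine, with a double bond between C8 and N9. A methyl group sits on N9, while C8 carries one hydrogen and a difluoroethyl group. One molecule stands on the right, a neutral five-membered ring that holds one sulfur and two nitrogen atoms. The new bond C2-C8 joins the carbon end of the nitrile sulfide to the imine carbon, and the new bond S3-N9 joins its sulfur end to the imine nitrogen. C2-N6, drawn triple on the left, is drawn double on the right. C8-N9 drops to a single bond. The formal charges on N6 and S3 are gone, and C8 is drawn as a stereocentre in the product. The level is B3LYP-D3(BJ)/def2-SVP in the gas phase, for geometries and harmonic frequencies too; a reaction energy here is the product side's energy less the reactant side's, taken between the separate, relaxed molecules of the two sides; in this class two molecules become one; each species counts as an ideal gas at 1 atm, 298.15 K. A correction of +18.1 kcal/mol leads from this step's reaction energy of -36.0 kcal/mol in electronic energy to -17.9 kcal/mol in free energy. +15.4 kcal/mol is the entropy term by itself: two freely moving molecules have become one, which trades translation and rotation for vibration; the rest of the correction, +2.7 kcal/mol, is zero-point energy and thermal enthalpy. Across all classes, over 22,021 computed steps in which two molecules become one (none larger than 28 non-hydrogen atoms), the corrections have their median at +18.1 kcal/mol; +16.1 kcal/mol to +19.7 kcal/mol holds four in five; for a similar step of a class not counted here: add 18.1 kcal/mol to its electronic reaction energy; margin 2.0 kcal/mol. The margin is too narrow for some kinds of joining, though, whose correction is only about 15 kcal/mol. For the 69 steps counted in this class alone the correction has a median of +17.5 kcal/mol and spans +15.9 kcal/mol to +18.8 kcal/mol in four cases of five; this step's own correction lies inside that range. The finer rule puts the reaction energy in free energy of a further step of the class at its electronic reaction energy plus 17.5 kcal/mol, margin 1.6 kcal/mol, that range's farthest reach from its median; neither margin says how accurate a reaction energy is at this level: each measures the spread of the correction. On this step the rule by the count of molecules gives -17.9 kcal/mol, which is the computed value to the tenth. Worked with the class's median, -36.0 kcal/mol plus 17.5 kcal/mol comes to -18.5 kcal/mol, 0.6 kcal/mol from the computed -17.9 kcal/mol, inside the class's margin of 1.6 kcal/mol; here the coarser rule comes nearer. This step's electronic reaction energy is better taken from ωB97M-V/def2-TZVP, which on the same geometries gives -45.1 kcal/mol.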